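On seeing `n1ccc(Cc2c3ccc(N)cc3c(nn2)N[c:4]2ccc([cH:5][cH:1]2)Cl)cc1.[CH3:2]>>c1nccc(Cc2c3c(cc(cc3)N)c(N[C:4]3C=CC(=[CH:5][C@@H:1]3[CH3:2])Cl)nn2)c1`, the forecaster thought of the methyl radical attacking C1, an unsubstituted carbon of the chlorinated ring.

The step is an attack of a small carbon radical at a carbon of a six-membered aromatic ring.

What do the drawn structures settle? In the substrate, C1 carries a hydrogen and lies between C4 and C5. C4 bears the bridging nitrogen, and the chlorine stands on the ring carbon bonded to C5. The methyl radical is the other reactant, and C2 is its carbon. The new bond is C1-C2. In the product, C1 carries the methyl group and its hydrogen, C4-C1 and C1-C5 are drawn as single bonds, and the radical centre is drawn on C4.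

How high should the barrier be? The forecaster reasoned that attack at C1 would place substantial spin on C4, right next to the nitrogen. It argued that the nitrogen lone pair could stabilise that centre, and that the chlorine would add a small further benefit. The forecaster judged that polar effects should be small. The forecaster expected these substituents to trim the electronic barrier of a plain benzene ring. The forecaster reasoned that two species merging into one would pay an entropy penalty in the free energy. The forecaster concluded that the trimmed electronic barrier and this penalty would give the free energy barrier of the step.

How long should the forming bond be at the saddle point? The forecaster reasoned that a clearly exothermic step should have an early transition state. It inferred that the forming C1-C2 bond should be long there, longer than the final single bond.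

Now the energies. Barriers start from the isolated molecules, in gas-phase free energy (low modes treated after Grimme, 298 K, 1 atm). The geometries and energies stem from OrbMol v2, which is a neural network potential.

For this step the calculation returns a barrier of 18.6 kcal/mol. The blind forecast of 16.0 kcal/mol for the barrier was 2.6 kcal/mol too low. The path began from one starting conformer.

How do the two sides compare? This step has a reaction energy that comes to -5.0 kcal/mol between the separated, relaxed molecules of the two sides.

What of the ring around the point of attack? Two ring bonds come next. The computed structures have C4-C1 of length 1.39 Å at the reactant end of the path and C1-C5 measuring 1.38 Å at the reactant end. Then stand C4-C1 measuring 1.42 Å at the saddle point and C1-C5 measuring 1.41 Å at the saddle point. Then come C4-C1 measuring 1.50 Å at the end of the path and C1-C5 measuring 1.50 Å at the end of the path.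

And the bond that forms? The new bond comes out with C1-C2 at 1.55 Å at the product end, alongside C1-C2 measuring 2.20 Å at the transition state. The guess of 2.30 Å for C1-C2 turned out 0.10 Å too long. The potential approximates ωB97M-V in def2-TZVPD. A shift fitted to DFT on steps of this kind raised the energy of the separated reactants by four tenths of a kcal/mol.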